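`C=[CH:9][CH2:6][CH2:3][NH:8]N`

Student: If a paper quotes a barrier for this fragmentation, how firmly does that number hang on the level of theory at which it was evaluated?

Tutor: Begin with the ring in which the bonds change. At the saddle point the reacting atoms C3, C6, C9 and N8 form a ring of four atoms. Now read the reactant, `C=[CH:9][CH2:6][CH2:3][NH:8]N`. It is an open chain: the vinyl carbon C9 is bonded to the methylene C6, C6 to the methylene C3, and C3 to the nitrogen N8, which carries the terminal amino group. The products are `[CH2:6]=[CH2:3]` and `C=[CH:9][NH:8]N`. To get from one side to the other, C6-C9 breaks and C3-N8 breaks. That frees the two methylene carbons as a fragment of their own, and C3-C6 rises to a double bond. The nitrogen and the vinyl carbon, left without their links to that fragment, are joined directly: N8-C9 forms. The hydrazine nitrogen has traded its place at the end of a two-carbon tether for a place on the vinyl group itself.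

The saddle point and the minima on both sides of it were optimised at B3LYP-D3(BJ)/def2-SVP; the other levels are single points on those structures. That leaves several questions open. What does the dispersion term contribute to the barrier? What does the change to a different level do to it? How high is the barrier at each of these levels?

For the energies, one convention: what follows is electronic energy at B3LYP-D3(BJ)/def2-SVP in the gas phase wherever nothing else is named, with each barrier counted from the minimum at the reactant end of the path.

Take the dispersion term as the opening item: at B3LYP-D3(BJ)/def2-SVP, in electronic energy, the D3(BJ) dispersion term lowers the barrier, counted from the minimum at the reactant end of the path, by 1.5 kcal/mol. Next comes the other single-point level, where in electronic energy in the gas phase, the change from B3LYP-D3(BJ)/def2-SVP to ωB97M-V/def2-TZVP//B3LYP-D3(BJ)/def2-SVP raises the barrier, counted from the minimum at the reactant end of the path, by 2.5 kcal/mol.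

With the shifts stated, the barriers themselves can be set side by side for this one saddle point: keeping the structures of the saddle point and of the minima on both sides as B3LYP-D3(BJ)/def2-SVP gave them, the barrier in electronic energy above the minimum at the reactant end of the path in the gas phase is 77.2 kcal/mol at B3LYP-D3(BJ)/def2-SVP, 78.8 kcal/mol at B3LYP/def2-SVP and 79.7 kcal/mol at ωB97M-V/def2-TZVP.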